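Reading the drawing `C=C[C:7]#[N+:1][O-:8].CC(=O)C1=CC(=O)[CH:9]=[CH:4]C1=O>>C=C[C:7]1=[N:1][O:8][C@@H:9]2C(=O)C=C(C(C)=O)C(=O)[C@H:4]12` group by group. On the left, C7 carries a vinyl group and is triple-bonded to N1, which bears the formal positive charge; O8 on N1 bears the negative one. On the right stands a six-membered ring with two ring carbonyl groups and an acetyl group on one ring carbon. That acetyl-bearing carbon is one end of a ring double bond. C4 and C9 are the ends of the other ring double bond, and each of them carries one hydrogen and has a ring carbonyl carbon as its neighbour. The carbonyl next to C4 is the one joined to the acetyl-bearing carbon. In the product C7 is bonded to C4, and O8 is bonded to C9. Two bonds form, C7-C4 and O8-C9. C4-C9 drops to a single bond, and C7-N1, triple on the left, is drawn double in the product. At the saddle point the reacting atoms form a ring of five atoms.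

As drawn, from left to right, this step is a 1,3-dipolar cycloaddition of a nitrile oxide to an alkene.

What number belongs to the climb from the two separated molecules to this saddle point? How far does that number move when the method for the energy changes and the geometries stay put? And how far when a continuum solvent enters?

The level is ωB97M-V/def2-TZVP//B3LYP-D3(BJ)/def2-SVP in the gas phase and the energies are given in electronic energy, unless something else is named; a barrier is counted from the separated molecules. The calculation finds an 8.6 kcal/mol barrier in electronic energy above the separated molecules at ωB97M-V/def2-TZVP//B3LYP-D3(BJ)/def2-SVP in the gas phase.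

Now the same saddle point across methods. Keeping the structures of the saddle point and of the minima on both sides as B3LYP-D3(BJ)/def2-SVP gave them, the barrier in electronic energy above the separated molecules in the gas phase is 3.9 kcal/mol at B3LYP-D3(BJ)/def2-SVP, 9.7 kcal/mol at M06-2X/6-311+G(d,p), 3.6 kcal/mol at PBE0-D3(BJ)/def2-SVP, 11.3 kcal/mol at ωB97X-D/def2-TZVP and 8.6 kcal/mol at ωB97M-V/def2-TZVP. Each method then gets its own comparison with the one that made the geometries. In electronic energy in the gas phase, the change from B3LYP-D3(BJ)/def2-SVP to M06-2X/6-311+G(d,p)//B3LYP-D3(BJ)/def2-SVP raises the barrier, counted from the separated molecules, by 5.8 kcal/mol. For the second comparison, in electronic energy in the gas phase, the change from B3LYP-D3(BJ)/def2-SVP to ωB97X-D/def2-TZVP//B3LYP-D3(BJ)/def2-SVP raises the barrier, counted from the separated molecules, by 7.4 kcal/mol. For the third, in electronic energy in the gas phase, the change from B3LYP-D3(BJ)/def2-SVP to PBE0-D3(BJ)/def2-SVP//B3LYP-D3(BJ)/def2-SVP moves the barrier, counted from the separated molecules, by 0.3 kcal/mol, which counts as about the same.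

Solvent shifts come last. In the calculation, going from the gas phase to a conductor-like polarizable continuum model of acetonitrile at B3LYP-D3(BJ)/def2-SVP, in electronic energy, raises the barrier, counted from the separated molecules, by 1.4 kcal/mol. For the second model of that solvent, going from the gas phase to the SMD (solvation model based on density) continuum model of acetonitrile at B3LYP-D3(BJ)/def2-SVP, in electronic energy, raises the barrier, counted from the separated molecules, by 1.8 kcal/mol. Turning to the other solvent, going from the gas phase to a conductor-like polarizable continuum model of toluene at B3LYP-D3(BJ)/def2-SVP, in electronic energy, moves the barrier, counted from the separated molecules, by 0.8 kcal/mol, which counts as about the same. And with its second model, going from the gas phase to the SMD (solvation model based on density) continuum model of toluene at B3LYP-D3(BJ)/def2-SVP, in electronic energy, raises the barrier, counted from the separated molecules, by 2.2 kcal/mol.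

Where does the step lead? The path shows a -23.0 kcal/mol reaction energy in electronic energy between the minima at the two ends of the path at B3LYP-D3(BJ)/def2-SVP in the gas phase. The step also has a -33.5 kcal/mol reaction energy in electronic energy between the minima at the two ends of the path at ωB97M-V/def2-TZVP//B3LYP-D3(BJ)/def2-SVP in the gas phase.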